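Which bonds have to be made and broken in `CC[N-:6]/[N+:8](C)=[N:3]/C.COC(=O)[CH:4]=[CH2:1]>>CC[N:6]1[N:8](C)[N:3](C)[CH2:1][C@@H:4]1C(=O)OC`?

The step drawn here, read from left to right, is a 1,3-dipolar cycloaddition of an azimine to an alkene.

Two bonds have to be made, N3-C1 and N6-C4, and none of the drawn bonds has to break outright. N3-N8 drops to a single bond, and C1-C4 drops to a single bond. Now let us take the partners in turn. The azimine `CC[N-:6]/[N+:8](C)=[N:3]/C` is a chain of three nitrogens. N6, at one end, bears an ethyl group and the formal negative charge. N8, in the middle, bears a methyl group and the formal positive charge; it has a single bond to N6 and a double bond to N3. N3, at the other end, bears a methyl group. The alkene `[CH2:1]=[CH:4]C(=O)OC` has a bare methylene end, C1, while C4 bears one hydrogen and the methoxycarbonyl group. At the saddle point the reacting atoms form a ring of five atoms, and the shape is endo, with the ester carbonyl group s-cis to the C1-C4 double bond. The product `CC[N:6]1[C@@H:4](C(=O)OC)[CH2:1][N:3](C)[N:8]1C` has a new five-membered ring of three nitrogens and two carbons. It carries no formal charges, and C4 is now a stereocentre.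

One level throughout, B3LYP-D3(BJ)/def2-SVP, geometries and harmonic frequencies included; 298.15 K, ideal gases at 1 atm each; in this class two molecules meet at the saddle point; each barrier is taken from the separated molecules. Three terms lead from the electronic barrier to the free energy of activation: zero-point energy, thermal enthalpy, and minus the temperature times the entropy, each as a change. This step has an electronic barrier of 5.0 kcal/mol; in free energy it stands at 20.4 kcal/mol: a correction of +15.4 kcal/mol. The entropy term alone comes to +14.0 kcal/mol: at the saddle point two molecules move as one unit, and free motion has turned into vibration. The class is counted over 198 steps: their median correction is +15.4 kcal/mol, and four in five of them fall between +14.1 kcal/mol and +16.4 kcal/mol; the step told here lies inside that range. An estimate for a further step of the class: its electronic barrier and 15.4 kcal/mol on top, give or take 1.3 kcal/mol; at least four counted steps in five bear that out. Here: 5.0 kcal/mol plus 15.4 kcal/mol makes 20.4 kcal/mol, against 20.4 kcal/mol computed: 0.0 kcal/mol apart, inside the margin.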